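`COC(=O)O[C@@H]1C[C@H:5]2[CH:9]=[CH:8][C@:1]1(C(=O)OC)[C:7](=O)[O:4]2`

C1 is a quaternary ring carbon. It carries a methyl ester group, and it is bonded to C7, the lactone carbonyl carbon, to the alkene carbon C8, and to a ring carbon bearing a methyl carbonate group. C5 carries the lactone oxygen O4 and one hydrogen, and it is bonded to the alkene carbon C9 and to a ring methylene.

What has to change between these atoms? Drawn with labels, the step runs `COC(=O)O[C@@H]1C[C@H:5]2[CH:9]=[CH:8][C@:1]1(C(=O)OC)[C:7](=O)[O:4]2>>COC(=O)O[C@@H]1C[CH:5]=[CH:9][CH:8]=[C:1]1C(=O)OC.O=[C:7]=[O:4]`.

As drawn, from left to right, this step is a retro-Diels-Alder loss of carbon dioxide from the bicyclic adduct of a 2-pyrone and an alkene.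

Two bonds break, C1-C7 and C5-O4, and the bridge leaves as carbon dioxide. C1-C8 rises to a double bond, C9-C5 rises to a double bond, and C8-C9 drops to a single bond. O4-C7 rises to a double bond in the departing molecule.

What would one expect from the structures alone? The forecaster reasoned that the ester on C1 would come into conjugation with the developing double bond and would lower the barrier somewhat. It reasoned that the s-cis arrangement would bring the ester closer to the departing carbon dioxide and would push the barrier up a little. The forecaster thought carbon dioxide a very stable fragment and expected the conjugated diene to help, so it expected a clearly downhill reaction.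

How high is the saddle point? What follows is electronic energy at ωB97M-V/def2-TZVP on geometries from B3LYP-D3(BJ)/def2-SVP in the gas phase wherever nothing else is named, with each barrier counted from the reactant at its lowest located minimum. For this loss of carbon dioxide, the calculation finds a barrier in electronic energy above the reactant at its lowest located minimum at ωB97M-V/def2-TZVP//B3LYP-D3(BJ)/def2-SVP in the gas phase that comes to 35.3 kcal/mol. Concerning that height, the blind forecast of 32.0 kcal/mol for the barrier in electronic energy above the reactant at its lowest located minimum at ωB97M-V/def2-TZVP//B3LYP-D3(BJ)/def2-SVP in the gas phase was 3.3 kcal/mol too low.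

What does the height become in other kinds of energy? The first step away from the bare figure brings a barrier in electronic energy with zero-point energy above the reactant at its lowest located minimum at ωB97M-V/def2-TZVP//B3LYP-D3(BJ)/def2-SVP in the gas phase that comes to 32.8 kcal/mol. Next stands a barrier in enthalpy above the reactant at its lowest located minimum at ωB97M-V/def2-TZVP//B3LYP-D3(BJ)/def2-SVP in the gas phase that comes to 33.2 kcal/mol.

The free energy of activation is the Gibbs energy of the saddle point minus that of the reactant, the quantity that enters the rate. Its plainest form is a barrier in free energy (harmonic, 1 atm) above the reactant at its lowest located minimum at ωB97M-V/def2-TZVP//B3LYP-D3(BJ)/def2-SVP in the gas phase that comes to 32.4 kcal/mol. A change in the treatment of the low modes gives a barrier in free energy (low modes after Grimme, 1 atm) above the reactant at its lowest located minimum at ωB97M-V/def2-TZVP//B3LYP-D3(BJ)/def2-SVP in the gas phase that comes to 32.4 kcal/mol. A change of standard state gives a barrier in free energy (harmonic, 1 M) above the reactant at its lowest located minimum at ωB97M-V/def2-TZVP//B3LYP-D3(BJ)/def2-SVP in the gas phase that comes to 32.4 kcal/mol. Both changes at once give a barrier in free energy (low modes after Grimme, 1 M) above the reactant at its lowest located minimum at ωB97M-V/def2-TZVP//B3LYP-D3(BJ)/def2-SVP in the gas phase that comes to 32.4 kcal/mol.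

Where does the step lead? The path ends with a -8.5 kcal/mol reaction energy in electronic energy between the minima at the two ends of the path at ωB97M-V/def2-TZVP//B3LYP-D3(BJ)/def2-SVP in the gas phase. The geometry method yields a -12.7 kcal/mol reaction energy in electronic energy between the minima at the two ends of the path at B3LYP-D3(BJ)/def2-SVP in the gas phase. The two product molecules give a -9.4 kcal/mol reaction energy in electronic energy between the separate, relaxed molecules of the two sides at ωB97M-V/def2-TZVP//B3LYP-D3(BJ)/def2-SVP in the gas phase. The blind forecast of -15.0 kcal/mol for the reaction energy in electronic energy between the separate, relaxed molecules of the two sides at ωB97M-V/def2-TZVP//B3LYP-D3(BJ)/def2-SVP in the gas phase was 5.6 kcal/mol too low.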